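`[CH:5]#[CH:4].CC(C)[S:1][OH:3]>>CC(C)[S@@:1]([CH:4]=[CH2:5])=[O:3]`

`[CH:5]#[CH:4].c1cncc([S:1][OH:3])c1>>c1cncc([S@:1]([CH:4]=[CH2:5])=[O:3])c1`

The two reactions shown share their class: either one, taken from left to right as drawn, is a syn addition of a sulfenic acid to an alkyne over five centres, giving the vinyl sulfoxide.

The single change between the two structures is the group on S1: an isopropyl group in the isopropyl member, a 3-pyridyl group in the 3-pyridyl member. On the left-hand side of each reaction stand two molecules: acetylene, with C4 and C5 joined by a triple bond, and the sulfenic acid, in which S1 carries the changed group and the hydroxyl oxygen O3, with H3 on O3. On the right-hand side stands one molecule, the vinyl sulfoxide. It has two bonds that the left-hand side lacks: C4-S1, which joins the former alkyne to sulfur, and C5-H3, which places the former hydroxyl hydrogen on C5. The O3-H3 bond is gone. C5-C4 is drawn as a double bond on the right-hand side, and so is the link between sulfur and oxygen. In the isopropyl member the group is bound to S1 through its central carbon, which bears two methyl groups. In the 3-pyridyl member it is bound through a carbon of a six-membered ring, with one ring carbon between that carbon and the ring nitrogen. On both sides the group stands on S1 itself, an atom whose bonds change; O3, and on the right-hand side C4, lie one bond beyond S1.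

Which member has the lower, that is the more negative, reaction energy is said only for differences above 1.0 kcal/mol; gas phase and electronic energy are common to the four reaction energies; the structures of reactants and products were optimised once, at B3LYP-D3(BJ)/def2-SVP, and both levels use them; a reaction energy is, for both members, the difference between the separate, relaxed molecules of the two sides, left-hand side subtracted from right-hand side. For the reaction energy at B3LYP-D3(BJ)/def2-SVP the calculation returns -29.1 kcal/mol for the isopropyl member and -25.9 kcal/mol for the 3-pyridyl member; the difference comes to 3.2 kcal/mol, and the lower value belongs to the isopropyl member. Taken at B3LYP-D3(BJ)/def2-TZVP, the reaction energy is -35.2 kcal/mol in the isopropyl member's case and -32.6 kcal/mol in the 3-pyridyl member's: a difference of 2.6 kcal/mol, and the isopropyl member lies lower. Subtracting the isopropyl member's reaction energy from the 3-pyridyl member's gives the energy of a formal exchange: the 3-pyridyl member's reaction forwards, the isopropyl member's backwards. On going from B3LYP-D3(BJ)/def2-SVP to B3LYP-D3(BJ)/def2-TZVP the reaction energy of the isopropyl member shifts by -6.1 kcal/mol, the one of the 3-pyridyl member by -6.7 kcal/mol; the difference reads +3.2 kcal/mol at B3LYP-D3(BJ)/def2-SVP and +2.6 kcal/mol at B3LYP-D3(BJ)/def2-TZVP and so changes by 0.6 kcal/mol. For this class the count runs over 279 pairs, which draw on 200 reactions: a pair's difference changes by a median of 0.5 kcal/mol, against 5.9 kcal/mol for a reaction energy alone, both as sizes; in eight pairs out of ten the change is 1.2 kcal/mol or less; a lower member can be named at B3LYP-D3(BJ)/def2-SVP in 191 pairs: at B3LYP-D3(BJ)/def2-TZVP the same member is lower in 155, the other in none, and the call is too close in 36; this pair was itself counted for the class. Given a further pair from this class, take the difference at B3LYP-D3(BJ)/def2-TZVP to be its value at B3LYP-D3(BJ)/def2-SVP: within 1.2 kcal/mol of that value eight times out of ten; of the 191 ranked pairs the ranking survives in 155; single reaction energies are shifted at least twice as much, 5.9 kcal/mol against 0.5 kcal/mol in the median; what is measured is the change of level, not the error of either level. For this pair the rule is off by 0.6 kcal/mol, a miss within the 1.2 kcal/mol that covers eight pairs in ten; the isopropyl member stays the lower member, at B3LYP-D3(BJ)/def2-SVP and at B3LYP-D3(BJ)/def2-TZVP.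

How often such an estimate holds was counted on some computed cases of the class; for further cases it may hold less often.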